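On seeing a three-membered ring ketone beside a cumulated ketone, the forecaster thought of an insertion. The reaction is `O=[C:6]1C(O)[CH2:3]1.O=[C:9]=[CH2:8]>>O=[C:9]1[CH2:8][C:6](=O)C(O)[CH2:3]1`. As drawn, the ring bond C3-C6 breaks, C3-C9 forms and C8-C6 forms, so the three-membered ring of `O=[C:6]1[CH2:3]C1O` opens and the five-membered ring of `O=[C:9]1[CH2:8][C:6](=O)C(O)[CH2:3]1` closes around the two carbons delivered by `C=C=O`. The hydroxyl group stands on the ring carbon that takes no part in the changing bonds, next to C6.

The forecaster reasoned that the carbonyl carbon C6 should be the electrophilic site of the small ring and that the methylene carbon C8 should be the nucleophilic end of its partner. It reasoned that the natural opening contact would therefore be C8 approaching C6, with electrons expected to shift toward the ring carbonyl. The ring bond was expected to lengthen as this happens, and C3 was expected to swing onto the central carbon C9 with carbanion-like character. The hydroxyl group was thought to add only a mild inductive pull on C6. For the geometry, the forecaster expected a contact between C8 and C6 that would already be a partial bond, and it expected the distance between C3 and C9 to remain long. For the energy, the forecaster argued that the opening of the small ring and the two new carbon-carbon bonds should supply a large driving force, yet it judged that the demanding geometry should keep the barrier from being small. The forecaster concluded that one bond mostly made and another hardly started would place the saddle point midway along the overall change.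

Now the calculation. To fix names, partner A is `O=[C:6]1[CH2:3]C1O`, which bears C3 and C6, and partner B is `[CH2:8]=[C:9]=O`, which bears C8 and C9. At the saddle point the reacting atoms C3, C6, C8 and C9 form a ring of four atoms, and the path has a single stage. The question that the geometry answers is how close the two carbon pairs have come. The optimised structure has C8-C6 measuring 1.60 Å at the transition state, against C8-C6 measuring 1.51 Å at the product end of the path. The blind forecast of 2.02 Å for C8-C6 at the transition state was 0.42 Å too long. The other new contact appears with C3-C9 measuring 2.65 Å, to be set beside C3-C9 measuring 1.53 Å at the product end of the path. On this distance, the blind forecast of 2.50 Å for C3-C9 at the transition state was 0.15 Å too short, which counts as a hit. The ring bond that opens starts with C3-C6 measuring 1.47 Å at the reactant end of the path and is found with C3-C6 measuring 1.66 Å at the transition state.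

Lengths say where the atoms stand; bond orders say how much bonding has changed. In what comes next, by bond order is meant the Wiberg bond order in the IAO basis, by charge the IAO charge, at B3LYP-D3(BJ)/def2-SVP. The saddle point carries a bond order of 0.77 for C8-C6 at the transition state and a bond order of 0.09 for C3-C9. Expressed as progress, C8-C6 has made 79% of its change in bond order, while C3-C9 has made 9% of its change in bond order. For the opening ring bond, C3-C6 has made 29% of its change in bond order. The bond C8-C9 of partner B is also affected, with a bond order of 1.18 for C8-C9. Charge moves between the molecules as well: partner B has given up 0.44 e of charge at the transition state. The unevenness of the three changes is condensed in a synchronicity of 0.49 at the transition state, and on average the three forming and breaking bonds stand at 39% of their change in bond order at the transition state. As to where the saddle point lies on the way from reactants to product, the blind forecast that the transition state would be central does not hold: the saddle point is early.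

What remains is the height of the climb. For the energies, barriers are counted from the separated molecules; unless something else is named they are given in electronic energy, in the gas phase, at ωB97M-V/def2-TZVP//B3LYP-D3(BJ)/def2-SVP. The cost of bending the two molecules into their saddle-point shapes is unevenly shared: the electronic distortion energy of partner B at B3LYP-D3(BJ)/def2-SVP in the gas phase, 9.6 kcal/mol, is smaller than that of partner A, 30.9 kcal/mol. Against this cost stands an electronic interaction energy of -20.3 kcal/mol between the two distorted partners at the transition state at B3LYP-D3(BJ)/def2-SVP in the gas phase. At the level of the geometry this leaves a 20.1 kcal/mol barrier in electronic energy above the separated molecules at B3LYP-D3(BJ)/def2-SVP in the gas phase. The single-point refinement yields a 21.2 kcal/mol barrier in electronic energy above the separated molecules at ωB97M-V/def2-TZVP//B3LYP-D3(BJ)/def2-SVP in the gas phase. The blind forecast of 31.0 kcal/mol for the barrier in electronic energy above the separated molecules at ωB97M-V/def2-TZVP//B3LYP-D3(BJ)/def2-SVP in the gas phase was 9.8 kcal/mol too high.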